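`CC[S@@:9](=[O:7])[S:4][CH3:1]>>CC[S:9][OH:7].[S:4]=[CH2:1]`

`N#CC[S@:9]([S:4][CH3:1])=[O:7]>>[CH2:1]=[S:4].N#CC[S:9][OH:7]`

One class holds both reactions shown: taken from left to right as drawn, either one is a syn elimination of a thiosulfinate over five centres, giving a thiocarbonyl compound and a sulfenic acid.

In the ethyl member and the cyanomethyl member alike, the left-hand side is a single molecule in which S9 carries the doubly bonded O7 and S4, and S4 carries the methyl carbon C1 with its hydrogen H1. The right-hand side holds two molecules: the thiocarbonyl compound, made up of C1 and S4, and the sulfenic acid, in which S9, O7 and H1 form a chain. The right-hand side has the new bond H1-O7, and H1-C1 and S4-S9 are gone. C1-S4 rises to a double bond, and S9-O7 drops to a single bond. The one group changed is the group on S9: an ethyl group in the ethyl member, a cyanomethyl group in the cyanomethyl member. On each side it sits on S9, an atom whose bonds change, and on the right-hand side it belongs to the sulfenic acid.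

Two reaction energies within 1.0 kcal/mol of each other are too close to call; otherwise the more negative one is named as the lower; reactants and products keep the structures optimised at B3LYP-D3(BJ)/def2-SVP, where their harmonic frequencies are computed as well; the level B3LYP-D3(BJ)/def2-SVP and the gas phase are common to the four reaction energies; one definition serves both members: right-hand side less left-hand side, taken between the separate, relaxed molecules of the two sides; free energy is meant at 298.15 K, with each molecule as an ideal gas at 1 atm; where one molecule becomes two, vibration is traded for the free motion of a further molecule, and the entropy so gained puts the reaction energy in free energy below the electronic one.

The reaction energies in electronic energy are 22.3 kcal/mol (the ethyl member) and 19.6 kcal/mol (the cyanomethyl member): a difference of 2.7 kcal/mol, and the cyanomethyl member lies lower.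

In free energy the ethyl member shows a reaction energy of 8.3 kcal/mol, the cyanomethyl member one of 5.8 kcal/mol, so that the cyanomethyl member lies 2.5 kcal/mol lower.

The difference, the cyanomethyl member's reaction energy less the ethyl member's, is what a formal exchange would cost or give: the cyanomethyl member's reaction forwards together with the ethyl member's backwards.

On going from electronic energy to free energy the reaction energy of the ethyl member shifts by -14.0 kcal/mol, the one of the cyanomethyl member by -13.8 kcal/mol; the difference between the two changes by 0.2 kcal/mol, from -2.7 kcal/mol to -2.5 kcal/mol.

The count for this class covers 64 pairs built from 51 reactions: this change of the kind of energy shifts a reaction energy by 13.8 kcal/mol and the difference within a pair by 0.3 kcal/mol, median sizes; in eight pairs out of ten the difference changes by at most 0.7 kcal/mol; a lower member is named in electronic energy in 52 pairs; in free energy that member stays lower in 50, gives way in none, and the call is too close in 2; this pair was itself counted.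

If a further pair from the class is to be judged, the difference in electronic energy serves as the estimate in free energy, to within 0.7 kcal/mol eight times out of ten; the lower member stays the lower in 50 of 52 pairs that can be ranked; the 0.3 kcal/mol of a difference compares with 13.8 kcal/mol for a reaction energy on its own: at least double; the counts compare one setting with the other and give no verdict on the harmonic treatment.

In this pair the difference changes by 0.2 kcal/mol, within the rule's 0.7 kcal/mol; the cyanomethyl member stays the lower member, in electronic energy and in free energy.

How often such an estimate holds was counted on some computed cases of the class; for further cases it may hold less often.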